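`CC(=O)c1ccc([C:1]2([C:5](=[O:6])[N-:7][Cl:9])CCC2)cc1`

The anion carries a four-membered carbon ring, and one atom of that ring also holds a benzene ring with an acetyl group at the para position. That atom is C1. Its other substituent is the carbonyl carbon C5, which bears O6 and N7. N7 carries the negative charge as drawn, and Cl9 is bonded to it. The step as drawn is `CC(=O)c1ccc([C:1]2([C:5](=[O:6])[N-:7][Cl:9])CCC2)cc1>>CC(=O)c1ccc([C:1]2([N:7]=[C:5]=[O:6])CCC2)cc1.[Cl-:9]`. As drawn, from left to right, this step is a Hofmann rearrangement of an N-haloamide anion to an isocyanate and a halide ion.

Three drawn bonds are at stake: C1-N7 forms, C1-C5 breaks and N7-Cl9 breaks. C5-N7 gains double-bond character. The chlorine leaves as chloride.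

One saddle point joins these two ends, yet its barrier can be quoted as several numbers. How high is it in bare electronic energy? Where does it stand once zero-point energy, enthalpy and free energy come in? What do the treatment of low modes and the standard state do to the figure? And from which point on the path is the count made?

For the figures here, the level is ωB97M-V/def2-TZVP//B3LYP-D3(BJ)/ma-def2-SVP (with p functions on hydrogen) in a conductor-like polarizable continuum model of water, the energies are given in electronic energy and a barrier is counted from the reactant at its lowest located minimum, unless something else is named; the geometries were optimised in that medium too. The calculation finds a 21.7 kcal/mol barrier at ωB97M-V/def2-TZVP//B3LYP-D3(BJ)/ma-def2-SVP (with p functions on hydrogen) in a conductor-like polarizable continuum model of water, in electronic energy, above the reactant at its lowest located minimum for this step. Zero-point energy is the next term, and with it the step has a 20.0 kcal/mol barrier at ωB97M-V/def2-TZVP//B3LYP-D3(BJ)/ma-def2-SVP (with p functions on hydrogen) in a conductor-like polarizable continuum model of water, in electronic energy with zero-point energy, above the reactant at its lowest located minimum. Passing to enthalpy, the computed figure is a 20.3 kcal/mol barrier at ωB97M-V/def2-TZVP//B3LYP-D3(BJ)/ma-def2-SVP (with p functions on hydrogen) in a conductor-like polarizable continuum model of water, in enthalpy, above the reactant at its lowest located minimum. Free energy in the harmonic treatment comes to a 19.5 kcal/mol barrier at ωB97M-V/def2-TZVP//B3LYP-D3(BJ)/ma-def2-SVP (with p functions on hydrogen) in a conductor-like polarizable continuum model of water, in free energy (harmonic, 1 atm), above the reactant at its lowest located minimum. Seen as a shift, going from electronic energy to free energy (harmonic, 1 atm) at B3LYP-D3(BJ)/ma-def2-SVP (with p functions on hydrogen) in a conductor-like polarizable continuum model of water lowers the barrier, counted from the reactant at its lowest located minimum, by 2.2 kcal/mol. The low modes can be treated after Grimme, and that route gives a 19.6 kcal/mol barrier at ωB97M-V/def2-TZVP//B3LYP-D3(BJ)/ma-def2-SVP (with p functions on hydrogen) in a conductor-like polarizable continuum model of water, in free energy (low modes after Grimme, 1 atm), above the reactant at its lowest located minimum.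

The standard state of a dissolved species names the concentration or pressure to which its free energy is referred. Taken to the other standard state, the harmonic route carries a 19.5 kcal/mol barrier at ωB97M-V/def2-TZVP//B3LYP-D3(BJ)/ma-def2-SVP (with p functions on hydrogen) in a conductor-like polarizable continuum model of water, in free energy (harmonic, 1 M), above the reactant at its lowest located minimum. The route after Grimme carries a 19.6 kcal/mol barrier at ωB97M-V/def2-TZVP//B3LYP-D3(BJ)/ma-def2-SVP (with p functions on hydrogen) in a conductor-like polarizable continuum model of water, in free energy (low modes after Grimme, 1 M), above the reactant at its lowest located minimum.

Then the zero of the count. The figures so far start from the reactant at its lowest located minimum. The minimum at the reactant end of the path is a starting point of its own, and the electronic climb from there is a 21.7 kcal/mol barrier at ωB97M-V/def2-TZVP//B3LYP-D3(BJ)/ma-def2-SVP (with p functions on hydrogen) in a conductor-like polarizable continuum model of water, in electronic energy, above the minimum at the reactant end of the path.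

Now the end of the step. The path closes with a reaction energy of -45.5 kcal/mol at B3LYP-D3(BJ)/ma-def2-SVP (with p functions on hydrogen) in a conductor-like polarizable continuum model of water, in electronic energy, between the minima at the two ends of the path. It also closes with a reaction energy of -38.2 kcal/mol at ωB97M-V/def2-TZVP//B3LYP-D3(BJ)/ma-def2-SVP (with p functions on hydrogen) in a conductor-like polarizable continuum model of water, in electronic energy, between the minima at the two ends of the path.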